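Question: what does the barrier of the addition of `C=[O+][O-]` to `CC(=O)/C=C/C(F)(F)F` amount to, and how does the figure depend on the way it is quoted?

Read the drawn structures. In the three-atom partner `[CH2:4]=[O+:7][O-:8]`, C4 is a methylene carbon, O7 carries the formal positive charge and the terminal O8 the negative one. In `CC(=O)/[CH:2]=[CH:9]/C(F)(F)F`, C2 bears the acetyl group and C9 bears the trifluoromethyl group. C4-C9 forms and O8-C2 forms, so a five-membered ring with a peroxide link results, `CC(=O)[C@H:2]1[O:8][O:7][CH2:4][C@@H:9]1C(F)(F)F`. C4-O7 drops to a single bond, and C9-C2 drops to a single bond. The transition state is endo, with the enone s-cis.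

The forecaster reasoned that the terminal oxygen is the nucleophilic end and that both substituents withdraw from the alkene, so that the partners should react readily. It reasoned that oxygen should rather attach at the carbon remote from the acetyl group, so the barrier was expected to be raised by the sense of addition asked for. The forecaster expected a strong release of energy, since two pi bonds would become two sigma bonds and the charge separation would vanish.

For the convention, the level is ωB97M-V/def2-TZVP//B3LYP-D3(BJ)/def2-SVP in the gas phase and the energies are given in electronic energy, unless something else is named; a barrier is counted from the separated molecules. The saddle point then has a barrier in electronic energy above the separated molecules at ωB97M-V/def2-TZVP//B3LYP-D3(BJ)/def2-SVP in the gas phase that comes to -9.4 kcal/mol. The blind forecast of 10.0 kcal/mol for the barrier in electronic energy above the separated molecules at ωB97M-V/def2-TZVP//B3LYP-D3(BJ)/def2-SVP in the gas phase lies 19.4 kcal/mol over the calculated value. On the energy of the whole step, the blind forecast of -52.0 kcal/mol for the reaction energy in electronic energy between the separate, relaxed molecules of the two sides at ωB97M-V/def2-TZVP//B3LYP-D3(BJ)/def2-SVP in the gas phase lies 21.7 kcal/mol over the calculated value.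

Now the kind of energy. For the zero-point term, going from electronic energy to electronic energy with zero-point energy at B3LYP-D3(BJ)/def2-SVP in the gas phase raises the barrier, counted from the separated molecules, by 1.5 kcal/mol. The enthalpy of activation is the enthalpy of the saddle point minus that of the starting molecules, thermal terms included. Here going from electronic energy to enthalpy at B3LYP-D3(BJ)/def2-SVP in the gas phase moves the barrier, counted from the separated molecules, by 0.9 kcal/mol, which counts as about the same. In free energy the calculation gives a barrier in free energy (harmonic, 1 atm) above the separated molecules at ωB97M-V/def2-TZVP//B3LYP-D3(BJ)/def2-SVP in the gas phase that comes to 4.5 kcal/mol. With the other treatment of the low modes comes a barrier in free energy (low modes after Grimme, 1 atm) above the separated molecules at ωB97M-V/def2-TZVP//B3LYP-D3(BJ)/def2-SVP in the gas phase that comes to 4.9 kcal/mol. Changing the standard state leaves a barrier in free energy (harmonic, 1 M) above the separated molecules at ωB97M-V/def2-TZVP//B3LYP-D3(BJ)/def2-SVP in the gas phase that comes to 2.6 kcal/mol.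

Finally the level of theory: on the geometries optimised at B3LYP-D3(BJ)/def2-SVP, the saddle point's and those of the minima on both sides, the barrier in electronic energy above the separated molecules in the gas phase comes to -12.5 kcal/mol at B3LYP-D3(BJ)/def2-SVP, -12.2 kcal/mol at B3LYP-D3(BJ)/6-31G(d), -10.6 kcal/mol at M06-2X/6-311+G(d,p), -8.5 kcal/mol at PBE0-D3(BJ)/def2-TZVP and -9.4 kcal/mol at ωB97M-V/def2-TZVP.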